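`CC[C:8](C)=[C:3]=O.O=[C:1]=[CH:5]Br>>CC[C@:8]1(C)[C:3](=O)[C@@H:5](Br)[C:1]1=O`

`C[C:8](Cl)=[C:3]=O.O=[C:1]=[CH:5]Br>>C[C@:8]1(Cl)[C:3](=O)[C@H:5](Br)[C:1]1=O`

Taken from left to right as drawn, each of the two reactions is a [2+2] cycloaddition of two ketenes to a cyclobutane-1,3-dione.

Both the ethyl member and the chloro member have the same partner on the left-hand side, a bromoketene: C5 carries the bromine and a hydrogen, and C1 is its carbonyl carbon, double-bonded to C5. Next to it stands a second ketene, in which C3 is the carbonyl carbon and C8 is the carbon double-bonded to C3. The right-hand side of each member is one molecule, a four-membered ring with two ketone groups. Its ring atoms run C8, C3, C5, C1 and back to C8, with the carbonyls on C3 and C1. Two bonds on the right-hand side are absent on the left: C8-C1 and C3-C5 are new. Gone are the two carbon-carbon double bonds of the ketenes: C8-C3 drops to a single bond, and C5-C1 drops to a single bond. The one group changed is on C8, ethyl in the ethyl member and chlorine in the chloro member. On the left-hand side that group sits on the ketene carbon C8; on the right-hand side it sits on the ring carbon C8, now joined to both C3 and C1. So on each side it stands directly on an atom whose bonds change.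

One definition serves both members: right-hand side less left-hand side, taken between the separate, relaxed molecules of the two sides; reactants and products keep their gas-phase structures, and the solvent model is applied to these in a single-point calculation; reaction energies are ranked with their signs, the more negative being the lower, and not ranked at 1.0 kcal/mol or less apart; what is compared throughout is the electronic reaction energy at B3LYP-D3(BJ)/def2-SVP.

The ethyl member's reaction energy in the gas phase amounts to -34.3 kcal/mol, the chloro member's to -35.5 kcal/mol, so that the chloro member lies 1.2 kcal/mol lower.

Taken in a conductor-like polarizable continuum model of toluene, the reaction energy is -35.8 kcal/mol in the ethyl member's case and -36.8 kcal/mol in the chloro member's; with a difference of 1.0 kcal/mol no lower member is named.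

The difference, the chloro member's reaction energy less the ethyl member's, is what a formal exchange would cost or give: the chloro member's reaction forwards together with the ethyl member's backwards.

Between the gas phase and the conductor-like model of toluene the shifts in reaction energy are -1.5 kcal/mol for the ethyl member, -1.3 kcal/mol for the chloro member; the difference reads -1.2 kcal/mol in the gas phase and -1.0 kcal/mol in the conductor-like model of toluene and so changes by 0.2 kcal/mol.

For 31 counted pairs from 32 reactions of the class, 0.1 kcal/mol is the median size of a difference's change, 1.3 kcal/mol that of a reaction energy's shift; in eight pairs out of ten the change is 0.2 kcal/mol or less; ranking is possible in the gas phase for 25 pairs: in the conductor-like model of toluene the ranking comes out the same in 24, opposite in none, too close to call in 1; this pair was itself counted for the class.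

In the case of one more pair from this class, carry the difference in the gas phase over unchanged; eight times out of ten the difference in the conductor-like model of toluene lies within 0.2 kcal/mol of that; in 24 of the 25 ranked pairs the lower member stays the same; single reaction energies are shifted at least twice as much, 1.3 kcal/mol against 0.1 kcal/mol in the median; agreement between the two settings is counted; the accuracy of the continuum model is a separate matter.

For this pair the rule is off by 0.2 kcal/mol, a miss within the 0.2 kcal/mol that covers eight pairs in ten; the chloro member lies lower in the gas phase, while in the conductor-like model of toluene no lower member can be named.

How often such an estimate holds was counted on some computed cases of the class; for further cases it may hold less often.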